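Two bonds have to be made in `C/[CH:9]=[S+:3]/[O-:5].CC(C)(C)[C:1]#[CH:8]>>CC(C)(C)[C:1]1=[CH:8][O:5][S:3][C@@H:9]1C`: C9-C1 and O5-C8. C9-S3 drops to a single bond, and C1-C8 is drawn triple on the left and double on the right. C1, C8, O5, S3 and C9 make up the ring of five atoms drawn in the product, with the tert-butyl group on C1 and the methyl group on C9.

As drawn, from left to right, this step is a 1,3-dipolar cycloaddition of a sulfine (a thiocarbonyl oxide) to an alkyne.

One saddle point lies between these two ends. How high does it stand, and which number has the right to be called the barrier? What follows is electronic energy at ωB97M-V/def2-TZVP on geometries from B3LYP-D3(BJ)/def2-SVP in the gas phase wherever nothing else is named, with each barrier counted from the separated molecules. On that footing, the calculation gives the step a barrier of 25.9 kcal/mol in electronic energy above the separated molecules at ωB97M-V/def2-TZVP//B3LYP-D3(BJ)/def2-SVP in the gas phase.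

What becomes of that figure when the kind of energy changes? The zero-point term comes in at the next stop, with a barrier of 27.2 kcal/mol in electronic energy with zero-point energy above the separated molecules at ωB97M-V/def2-TZVP//B3LYP-D3(BJ)/def2-SVP in the gas phase. For comparison, going from electronic energy to electronic energy with zero-point energy at B3LYP-D3(BJ)/def2-SVP in the gas phase raises the barrier, counted from the separated molecules, by 1.3 kcal/mol. Enthalpy is the following stop, and there the step has a barrier of 26.6 kcal/mol in enthalpy above the separated molecules at ωB97M-V/def2-TZVP//B3LYP-D3(BJ)/def2-SVP in the gas phase. Beside it stands the matching comparison: going from electronic energy to enthalpy at B3LYP-D3(BJ)/def2-SVP in the gas phase moves the barrier, counted from the separated molecules, by 0.6 kcal/mol, which counts as about the same.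

And the free energy? The free energy of activation is the free energy of the saddle point minus that of the separated molecules, the quantity that transition-state theory turns into a rate constant. The harmonic treatment yields a barrier of 39.4 kcal/mol in free energy (harmonic, 1 atm) above the separated molecules at ωB97M-V/def2-TZVP//B3LYP-D3(BJ)/def2-SVP in the gas phase. Again for comparison, going from electronic energy to free energy (harmonic, 1 atm) at B3LYP-D3(BJ)/def2-SVP in the gas phase raises the barrier, counted from the separated molecules, by 13.5 kcal/mol. Another treatment of the low modes yields a barrier of 39.8 kcal/mol in free energy (low modes after Grimme, 1 atm) above the separated molecules at ωB97M-V/def2-TZVP//B3LYP-D3(BJ)/def2-SVP in the gas phase.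

Does the standard state matter as well? The harmonic treatment now comes to a barrier of 37.5 kcal/mol in free energy (harmonic, 1 M) above the separated molecules at ωB97M-V/def2-TZVP//B3LYP-D3(BJ)/def2-SVP in the gas phase. With the other treatment of the low modes, the figure is a barrier of 37.9 kcal/mol in free energy (low modes after Grimme, 1 M) above the separated molecules at ωB97M-V/def2-TZVP//B3LYP-D3(BJ)/def2-SVP in the gas phase. At the level of the geometries, going from electronic energy to free energy (harmonic, 1 M) at B3LYP-D3(BJ)/def2-SVP in the gas phase raises the barrier, counted from the separated molecules, by 11.6 kcal/mol.

What remains if the structures stay as they are and only the method changes? On the geometries optimised at B3LYP-D3(BJ)/def2-SVP, the saddle point's and those of the minima on both sides, the barrier in electronic energy above the separated molecules in the gas phase comes to 15.1 kcal/mol at B3LYP-D3(BJ)/def2-SVP, 22.3 kcal/mol at PBE0-D3(BJ)/def2-TZVP, 19.8 kcal/mol at ωB97X-D/def2-SVP, 27.7 kcal/mol at ωB97X-D/def2-TZVP and 25.9 kcal/mol at ωB97M-V/def2-TZVP. Each of these methods can then be held against the one that made the geometries. Set against B3LYP-D3(BJ)/def2-SVP, PBE0-D3(BJ)/def2-TZVP//B3LYP-D3(BJ)/def2-SVP raises the barrier, counted from the separated molecules, by 7.2 kcal/mol, both in electronic energy in the gas phase. In the same comparison, set against B3LYP-D3(BJ)/def2-SVP, ωB97X-D/def2-SVP//B3LYP-D3(BJ)/def2-SVP raises the barrier, counted from the separated molecules, by 4.6 kcal/mol, both in electronic energy in the gas phase. The third comparison runs alike: set against B3LYP-D3(BJ)/def2-SVP, ωB97X-D/def2-TZVP//B3LYP-D3(BJ)/def2-SVP raises the barrier, counted from the separated molecules, by 12.6 kcal/mol, both in electronic energy in the gas phase.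

Where does the step lead, once the ring is closed? The path has a reaction energy of -53.8 kcal/mol in electronic energy between the minima at the two ends of the path at B3LYP-D3(BJ)/def2-SVP in the gas phase. It also has a reaction energy of -43.9 kcal/mol in electronic energy between the minima at the two ends of the path at ωB97M-V/def2-TZVP//B3LYP-D3(BJ)/def2-SVP in the gas phase.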